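The reactant `C[Si](C)(C)[C:9]1=[CH:6][CH:2]=[CH:1]C[CH2:5]1` is a six-membered carbon ring that carries a trimethylsilyl group on C9. As drawn, C9 is doubly bonded to C6, C6 is singly bonded to C2, and C2 is doubly bonded to C1. On its other side C9 is joined to C5, a saturated ring carbon that bears the hydrogen H5. One further methylene group, which takes no part in the change, links C5 and C1 and closes the ring. In the product `C[Si](C)(C)[C:9]1=[CH:5]C[CH2:1][CH:2]=[CH:6]1` the former H5 sits on C1. The bond H5-C5 breaks and the bond H5-C1 forms. C5-C9 rises to a double bond and C9-C6 drops to a single bond. C6-C2 rises to a double bond and C2-C1 drops to a single bond. The silyl group stays on C9 throughout and is attached to neither of the two carbons that exchange the hydrogen.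

From the structures alone, the forecaster pictured a hydrogen shift across the ends of the five-carbon unit that runs from C5 to C1. The forecaster reasoned that the ring keeps these two ends near each other. The forecaster argued that C5 and C1 are ring carbons of the same type, so the two partial bonds to H5 should be nearly alike at the top of the path. The loss of one bond and the making of the other were therefore expected to go hand in hand, and the transition state was expected to be central. The path should show a single smooth maximum, and no intermediate was expected on it. To the forecaster the silyl group would give only mild stabilisation, so the barrier was expected to lie a little under that of the unsubstituted ring.

Two conventions are needed to follow the path: bond orders are Wiberg bond orders in the IAO basis, and barriers are counted from the minimum at the reactant end of the path; unless something else is named they are given in electronic energy, in the gas phase, at B3LYP-D3(BJ)/def2-SVP. The thing to watch on the reactant side is where H5 stands between its two carbons: 21% into the stretch of the path in which the bonds change, the electronic energy at B3LYP-D3(BJ)/def2-SVP in the gas phase stands at 28.3 kcal/mol above the minimum at the reactant end of the path; H5-C1 is 1.82 Å long (bond order 0.11), H5-C5 is 1.20 Å long (0.79). The next question is where the top of the path lies. On its location, the blind forecast that the transition state would be central holds: judged by how far the bond changes have come, the transition state is central. As to the sequence of the two bonds to hydrogen, the forecast that the two bonds would change together along the path holds: along the path H5-C5 and H5-C1 change together. The forecast that the path would run in one stage holds: the path has a single stage. Beyond the top, the same two distances are worth reading again close to the product end: 92% into the stretch of the path in which the bonds change, the electronic energy at B3LYP-D3(BJ)/def2-SVP in the gas phase stands at 21.7 kcal/mol above the minimum at the reactant end of the path; H5-C1 is 1.14 Å long (bond order 0.86), H5-C5 is 2.00 Å long (0.05). What remains is the height of the climb, for which the calculation finds a 43.3 kcal/mol barrier in electronic energy above the minimum at the reactant end of the path at B3LYP-D3(BJ)/def2-SVP in the gas phase. A single-point energy on the same geometries gives a 44.5 kcal/mol barrier in electronic energy above the minimum at the reactant end of the path at ωB97M-V/def2-TZVP//B3LYP-D3(BJ)/def2-SVP in the gas phase. For the height, the blind forecast of 38.0 kcal/mol for the barrier in electronic energy above the minimum at the reactant end of the path at B3LYP-D3(BJ)/def2-SVP in the gas phase lies 5.3 kcal/mol under the calculated value.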